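Let us start with what is drawn on the board. Our reactant is `C/[CH:8]=[CH:4]/[CH2:2][CH2:6]/[CH:3]=[CH:1]/C1OCCO1`, a chain with two carbon-carbon double bonds. C8 carries a methyl group and is doubly bonded to C4. C1 carries a five-membered cyclic acetal ring and is doubly bonded to C3. Between the two alkenes sit the methylene carbons C2 and C6, joined by a single bond. The product is `C[C@@H:8]([CH:4]=[CH2:2])[C@@H:1](C1OCCO1)[CH:3]=[CH2:6]`. Comparing the two drawings, C8-C1 forms and C2-C6 breaks. C4-C2 rises to a double bond, and C6-C3 rises to a double bond. C8-C4 drops to a single bond, and C3-C1 drops to a single bond. The reacting atoms make a ring of six atoms at the transition state, in a chair shape, and C8 and C1 end up as neighbouring stereocentres.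

What would one expect from the structures alone? The forecaster reasoned that a shift of this kind would run as a single motion through the six-membered arrangement. It reasoned that the methyl group and the acetal carbon are neither strong radical stabilisers nor donors able to skew the transition state toward a separated pair of allyl fragments or toward a tightly bound diyl. The forecaster judged the push from the two ends to be roughly balanced, so it expected the two bonds to change in step. The transition state should then lie in the middle between reactant and product. For the barrier, the forecaster thought that the two end groups would trim the value usual for simple alkyl-substituted dienes.

Now we walk along the path. Two conventions go on the board beforehand: by bond order is meant the Wiberg bond order in the IAO basis, by charge the IAO charge, and what follows is electronic energy at B3LYP-D3(BJ)/def2-SVP in the gas phase wherever nothing else is named, with each barrier counted from the minimum at the reactant end of the path.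

We look at the distance between the two chain ends and at the central bond near the start of the stretch. 5% into the stretch of the path in which the bonds change, the electronic energy at B3LYP-D3(BJ)/def2-SVP in the gas phase stands at 16.0 kcal/mol above the minimum at the reactant end of the path; C8-C1 is 2.48 Å long (bond order 0.08), C2-C6 is 1.65 Å long (0.91).

Next we ask how high the top is. The climb comes out as a 35.5 kcal/mol barrier in electronic energy above the minimum at the reactant end of the path at B3LYP-D3(BJ)/def2-SVP in the gas phase. On the same geometry we also have a 41.3 kcal/mol barrier in electronic energy above the minimum at the reactant end of the path at ωB97M-V/def2-TZVP//B3LYP-D3(BJ)/def2-SVP in the gas phase. Regarding that height, the blind forecast of 31.0 kcal/mol for the barrier in electronic energy above the minimum at the reactant end of the path at B3LYP-D3(BJ)/def2-SVP in the gas phase came out 4.5 kcal/mol too low.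

Where does the top lie along the stretch? The blind forecast that the transition state would be central holds: judged by how far the bond changes have come, the transition state is central.

Past the top, we look again at the same two distances on the product side. 77% into the stretch of the path in which the bonds change, the electronic energy at B3LYP-D3(BJ)/def2-SVP in the gas phase stands at 26.3 kcal/mol above the minimum at the reactant end of the path; C8-C1 is 1.83 Å long (bond order 0.79), C2-C6 is 2.43 Å long (0.12).

How many stages does the profile have? On its shape, the blind forecast that the path would run in one stage holds: the path has a single stage.

That leaves the question of sequence for C8-C1 and C2-C6. The forecast that the two bonds would change together along the path has the numbers leaning slightly against it: past the top, they put the breaking of C2-C6 ahead of the forming of C8-C1, though not by enough on every measure for a firm call.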